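Which carbon of the alkyne ends up bonded to the nitrogen that carries the ring? I start with the two molecules. The azide is `CSc1ccc([N:7]=[N+:3]=[N-:8])cc1`. The alkyne is `C[C:6]#[CH:5]`. In the azide, N7 carries the benzene ring, N3 stands in the middle of the chain, and N8 is the terminal nitrogen. The ring also carries a methylthio group, para to N7. In the alkyne, C6 carries the methyl group and C5 carries a hydrogen. That is enough to draw the fork. Each end of the azide chain must bond to one end of the alkyne, so a new ring of five atoms closes. Two pairings exist, and I write both down.

One pairing is `CSc1ccc([N:7]=[N+:3]=[N-:8])cc1.C[C:6]#[CH:5]>>CSc1ccc(-[n:7]2[n:3][n:8][c:6](C)[cH:5]2)cc1`. Here N7-C5 forms and N8-C6 forms. C6 is the substituted carbon and N8 the terminal nitrogen, and that gives this route its name: the substituted carbon at terminal nitrogen path. Its product is `CSc1ccc(-n2cc(C)nn2)cc1`.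

The other pairing is `CSc1ccc([N:7]=[N+:3]=[N-:8])cc1.C[C:6]#[CH:5]>>CSc1ccc(-[n:7]2[n:3][n:8][cH:5][c:6]2C)cc1`. Here N7-C6 forms and N8-C5 forms. The substituted carbon now meets the substituted nitrogen, and the name says just that: the substituted carbon at substituted nitrogen path. Its product is `CSc1ccc(-[n:7]2[n:3][n:8][cH:5][c:6]2C)cc1`. The methyl group now sits on the ring carbon bonded to N7.

I fix my gauge now: by bond order is meant the Wiberg bond order in the IAO basis, at B3LYP-D3(BJ)/def2-SVP. Then I set out what is open. How far has each new bond come at each transition state? How high is each barrier? Can the two paths be told apart at all?

I take the terminal nitrogen route and go to its saddle point. The optimised structure has N7-C5 at 2.20 Å and N8-C6 at 2.16 Å at the transition state of the substituted carbon at terminal nitrogen path. N7-C5 stands at 22% of its change in bond order, and N8-C6 stands at 23% of its change in bond order.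

Now I move to the substituted nitrogen route and do the same. Its optimised saddle point has N7-C6 at 2.28 Å and N8-C5 at 2.09 Å at the transition state of the substituted carbon at substituted nitrogen path. N7-C6 stands at 19% of its change in bond order, and N8-C5 stands at 25% of its change in bond order.

Geometry is done, and I turn to energy. I settle the convention: the setting, unless another is named: electronic energy, ωB97M-V/def2-TZVP//B3LYP-D3(BJ)/def2-SVP, the gas phase, with a barrier measured from the separated molecules. Both routes leave from the same pair of molecules, and the barrier in electronic energy above the separated molecules at ωB97M-V/def2-TZVP//B3LYP-D3(BJ)/def2-SVP in the gas phase on the substituted carbon at terminal nitrogen path, 20.9 kcal/mol, and that on the substituted carbon at substituted nitrogen path, 20.3 kcal/mol, are about the same.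

How wide is the gap between them? The barrier in electronic energy above the separated molecules at ωB97M-V/def2-TZVP//B3LYP-D3(BJ)/def2-SVP in the gas phase of the substituted carbon at substituted nitrogen path and that of the substituted carbon at terminal nitrogen path lie 0.6 kcal/mol apart, which counts as about the same. Can I name one path here? The substituted carbon at substituted nitrogen path and the substituted carbon at terminal nitrogen path lie too close to name a winner.

I go on to the transition states themselves, one question at a time. Where do they stand along the path? The transition state is early in both paths. How do the two new bonds compare within the terminal nitrogen route? N7-C5 at the transition state of the substituted carbon at terminal nitrogen path, 2.20 Å, is longer than N8-C6, 2.16 Å. In progress, at the transition state of the substituted carbon at terminal nitrogen path, N8-C6 and N7-C5 are about equally far along. And within the substituted nitrogen route? N7-C6 at the transition state of the substituted carbon at substituted nitrogen path, 2.28 Å, is longer than N8-C5, 2.09 Å.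

I still have the two products to check. What does each path release on reaching its ring? The reaction energy in electronic energy between the separate, relaxed molecules of the two sides at ωB97M-V/def2-TZVP//B3LYP-D3(BJ)/def2-SVP in the gas phase on the substituted carbon at terminal nitrogen path, -71.2 kcal/mol, and that on the substituted carbon at substituted nitrogen path, -70.9 kcal/mol, are about the same.

One check remains, the energies at the level of the geometries. What do the two barriers come to there? The barrier in electronic energy above the separated molecules at B3LYP-D3(BJ)/def2-SVP in the gas phase on the substituted carbon at terminal nitrogen path, 15.2 kcal/mol, and that on the substituted carbon at substituted nitrogen path, 14.4 kcal/mol, are about the same.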